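The reactant `C/[N:9]=[C:8](\c1ccccn1)[O:5][c:2]1ccccc1` is an imidate, and its central carbon C8 bears three groups. One is a pyridine ring, joined through the ring carbon next to the ring nitrogen, which places that nitrogen two bonds from C8. The second is O5, which is singly bonded to C8 and carries an unsubstituted phenyl ring through the ring carbon C2. The third is N9, which is double-bonded to C8 and carries a methyl group. Reactant and product are neutral, with no formal charge on any atom, and they share one molecular formula; the product is `C[N:9]([C:8](c1ccccn1)=[O:5])[c:2]1ccccc1`. The step drawn here, read from left to right, is a Chapman rearrangement. Four bonds change among the atoms C2, O5, C8 and N9, which are the phenyl carbon and the three-atom chain that it bridges between its old and new positions. The C2-O5 bond breaks, and the C2-N9 bond forms. The O5-C8 bond rises to a double bond, and the C8-N9 bond drops to a single bond. No ring opens or closes between the drawn structures, and no hydrogen changes its atom. The pyridine ring stays on C8 and the methyl group stays on N9. What is new in the product is an amide group: O5 is now a carbonyl oxygen on C8, and N9 now bears the phenyl ring, the methyl group and the carbonyl carbon C8. Gas phase, electronic energies, barriers from the reactant at its lowest located minimum; the geometries come from B3LYP-D3(BJ)/def2-SVP. 38.9 kcal/mol at B3LYP/def2-SVP, 39.1 kcal/mol at B3LYP-D3(BJ)/def2-SVP: this step's barrier moves by +0.2 kcal/mol between the two. For that change the class's median is -0.3 kcal/mol over 102 steps computed alike; eight of ten lie between -1.2 kcal/mol and +0.2 kcal/mol; this step lies at the upper edge of that span. The class's median move, -0.3 kcal/mol, is small: what counts on a next step of this class computed alike is the allowance: the barrier at B3LYP/def2-SVP with the median added came within 0.9 kcal/mol of the barrier at B3LYP-D3(BJ)/def2-SVP in eight of ten or more of these steps. Tried on this step: 38.6 kcal/mol expected, 39.1 kcal/mol found at B3LYP-D3(BJ)/def2-SVP: off by 0.5 kcal/mol, inside the allowance.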